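`CCOC(=O)[C:2]1=[CH:9][O:3][C:1]1(C)C>>CCOC(=O)[C:2]([CH:9]=[O:3])=[C:1](C)C`

`COC(=O)c1ccc([C:2]2=[CH:9][O:3][C:1]2(C)C)cc1>>COC(=O)c1ccc([C:2]([CH:9]=[O:3])=[C:1](C)C)cc1`

Each of the two reactions drawn here, read from left to right, is a four-electron ring opening of a 2H-oxete.

In the ethoxycarbonyl member and the 4-(methoxycarbonyl)phenyl member alike, the starting molecule carries the same four-membered ring, made of three carbons and one oxygen. Going round it, O3 is joined to C1 and to C9, C9 is double-bonded to C2, and C2 closes the ring back to C1. C1 is a saturated carbon carrying two methyl groups, and C9 carries one hydrogen.

The chemistry as drawn is also shared. O3-C1 breaks, and the ring opens at that point. No bond forms between atoms that were previously unconnected. Along the remaining chain, O3-C9 rises to a double bond, C2-C1 rises to a double bond, and C9-C2 drops to a single bond.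

The one change from member to member is the group on C2, a ring atom that keeps its neighbours while two of its ring bonds change. In the ethoxycarbonyl member, the carbonyl carbon of an ethyl ester is attached straight to C2. In the 4-(methoxycarbonyl)phenyl member, a benzene ring is attached to C2, and a methyl ester stands on the benzene carbon opposite that point of attachment.

Each product is an open-chain unsaturated aldehyde. C9 and O3 form the aldehyde group on C2, and C2 is double-bonded to C1, which keeps its two methyl groups.

The level B3LYP-D3(BJ)/def2-SVP and the gas phase apply to every barrier here; which barrier is the lower is said only for gaps over 1.0 kcal/mol; the geometries come from B3LYP-D3(BJ)/def2-SVP for both kinds of energy, the harmonic frequencies from the same level; a barrier means, for both members, the height above the reactant at its lowest located minimum; a free energy here means 298.15 K and an ideal gas at 1 atm for every molecule.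

In electronic energy the barrier is 20.0 kcal/mol for the ethoxycarbonyl member and 24.0 kcal/mol for the 4-(methoxycarbonyl)phenyl member; the ethoxycarbonyl member's is the lower by 4.0 kcal/mol.

In free energy, the ethoxycarbonyl member has a barrier of 18.3 kcal/mol and the 4-(methoxycarbonyl)phenyl member one of 22.2 kcal/mol; the gap is 3.9 kcal/mol, and the lower barrier is the ethoxycarbonyl member's.

The change from electronic energy to free energy moves the ethoxycarbonyl member's barrier by -1.7 kcal/mol and the 4-(methoxycarbonyl)phenyl member's by -1.8 kcal/mol; taken as the 4-(methoxycarbonyl)phenyl member's barrier less the ethoxycarbonyl member's, the gap is +4.0 kcal/mol in electronic energy and +3.9 kcal/mol in free energy, a move of 0.1 kcal/mol.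

Across 368 counted pairs of 264 reactions in this class, barriers move by 1.9 kcal/mol in the median, gaps by 0.4 kcal/mol, each taken without its sign; in eight of ten pairs the gap moves by 1.0 kcal/mol at most; the order that is called in electronic energy, in 296 pairs, stands in free energy in 282, is turned round in none and is too close to call in 14; this pair is one of those counted.

Where a further pair of the class comes in, the gap in electronic energy stands for the gap in free energy, give or take 1.0 kcal/mol in eight cases of ten; a barrier by itself moves by 1.9 kcal/mol in the median, at least twice as far as a gap (0.4 kcal/mol); none of these numbers says how accurate the harmonic treatment is.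

With 0.1 kcal/mol, the move of this pair's gap lies within the allowance of 1.0 kcal/mol; the pair's order holds: the ethoxycarbonyl member has the lower barrier in electronic energy and in free energy.

How often such an estimate holds was counted on some computed cases of the class; for further cases it may hold less often.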